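`F[B-:6](F)([CH2:8][CH:2]=[CH2:7])[N+:9](C1OCCO1)=[CH2:4]>>F[B:6](F)[N:9](C1OCCO1)[CH2:4][CH2:7][CH:2]=[CH2:8]`

`CC(C)[N+:9]([B-:6](F)(F)[CH2:8][CH:2]=[CH2:7])=[CH2:4]>>CC(C)[N:9]([B:6](F)F)[CH2:4][CH2:7][CH:2]=[CH2:8]`

Each of the two reactions drawn here, read from left to right, is a transfer of the allyl group from boron to the imine carbon within the adduct of an allylborane with an imine, over a ring of six, giving an aminoborane.

Both members share one reacting core. B6 bears two fluorine atoms and an allyl group, bonded through its methylene carbon C8, with C2 next along the chain and a double bond from C2 to the end carbon C7. B6 also bears N9, which carries a double bond to the methylene carbon C4; as drawn, B6 has a formal negative charge and N9 a formal positive one. In the same step of each reaction, C7-C4 forms and C8-B6 breaks. C2-C8 rises to a double bond, while C7-C2 and N9-C4 each drop to a single bond. One group is changed, and it sits directly on N9, which stands next to C4, where the new bond forms, and to B6, which gives up C8. The 1,3-dioxolan-2-yl member has there a saturated ring of five atoms, three carbons and two oxygens, joined to N9 through the carbon between the two oxygens. The isopropyl member has there a carbon bearing two methyl groups and one hydrogen. Each product is a neutral aminoborane: N9 carries B6 with its two fluorine atoms, the group from the reactant, and a chain running from C4 through C7 and C2 to a terminal double bond ending at C8.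

No structure is optimised anew for either level: the geometries are those of B3LYP-D3(BJ)/def2-SVP; at 1.0 kcal/mol or less a gap counts as too close to call; either member's barrier starts from the reactant at its lowest located minimum; the barriers are given in electronic energy, in the gas phase.

At M06-2X/def2-TZVP the barrier is 6.2 kcal/mol for the 1,3-dioxolan-2-yl member and 9.7 kcal/mol for the isopropyl member; the gap is 3.5 kcal/mol, and the lower barrier is the 1,3-dioxolan-2-yl member's.

The 1,3-dioxolan-2-yl member comes to a barrier of 6.9 kcal/mol at ωB97M-V/def2-TZVP, the isopropyl member to one of 10.4 kcal/mol; the 1,3-dioxolan-2-yl member's is the lower by 3.5 kcal/mol.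

With the change of level the 1,3-dioxolan-2-yl member's barrier moves by +0.7 kcal/mol and the isopropyl member's by +0.7 kcal/mol: taken as the isopropyl member's barrier less the 1,3-dioxolan-2-yl member's, the gap is +3.5 kcal/mol before the change and after, the same to the tenth.

With 101 pairs of 97 reactions of this class counted, the same change of level moves a barrier by 0.9 kcal/mol in the median and a pair's gap by 0.2 kcal/mol, sizes without sign; eight of ten gaps move by 0.4 kcal/mol or less; 78 of the pairs have a gap that is called at M06-2X/def2-TZVP: at ωB97M-V/def2-TZVP the order is kept in 76 of these, turned round in none and too close to call in 2; the count takes in this pair too.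

As for a further pair of this class, take the gap at M06-2X/def2-TZVP as the estimate of the gap at ωB97M-V/def2-TZVP, usually to within 0.4 kcal/mol; a single barrier is another matter: its median move, 0.9 kcal/mol, is at least twice the gap's, 0.2 kcal/mol; the 0.4 kcal/mol comes from the spread of the gaps' moves and says nothing of the error of either level.

The gap of this pair moves by 0.0 kcal/mol, which lies within the 0.4 kcal/mol that covers eight cases of ten; the pair's order holds: the 1,3-dioxolan-2-yl member has the lower barrier at M06-2X/def2-TZVP and at ωB97M-V/def2-TZVP.

How often such an estimate holds was counted on some computed cases of the class; for further cases it may hold less often.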